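Let us start with what is drawn in `O=C([C:5]1=[CH:6][CH2:2][S:1](=O)(=O)[CH2:4]1)C(F)(F)F`. It is a five-membered ring. C5 carries the trifluoroacetyl group and is doubly bonded to C6. C5 is also bonded to C4, a methylene carbon, and C6 is bonded to C2, another methylene carbon. C2 and C4 are both bonded to S1, which carries two oxygens. The group therefore stands right beside one of the carbons that must let go of sulfur.

We can write the step on the board. C2-S1 breaks and C4-S1 breaks. C2-C6 rises to a double bond, C5-C4 rises to a double bond, and C6-C5 drops to a single bond. Sulfur dioxide leaves, and a diene bearing the group remains.

From these structures the forecaster reasoned that the trifluoroacetyl group would conjugate with the new diene and lower the product energy. It expected that conjugation to begin in the transition state, where C5-C4 would gain double-bond character. The electron-poor carbonyl should also pull density from the diene and weaken the stabilisation of the transition state. The forecaster judged that these effects would largely cancel, and it expected a barrier close to that of the unsubstituted parent, perhaps slightly below it.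

For the overall energy, the forecaster reasoned that trading two carbon-sulfur sigma bonds for one extra carbon-carbon pi bond and a stronger sulfur-oxygen system would be roughly thermoneutral or slightly uphill. Conjugation with the group should nudge that down, and the forecaster concluded that the reaction would be slightly endothermic.

Now we need energies. What follows is electronic energy at ωB97M-V/def2-TZVP on geometries from B3LYP-D3(BJ)/def2-SVP in the gas phase wherever nothing else is named, with each barrier counted from the reactant at its lowest located minimum. For this extrusion the calculation gives a 33.1 kcal/mol barrier in electronic energy above the reactant at its lowest located minimum at ωB97M-V/def2-TZVP//B3LYP-D3(BJ)/def2-SVP in the gas phase. The blind forecast of 35.0 kcal/mol for the barrier in electronic energy above the reactant at its lowest located minimum at ωB97M-V/def2-TZVP//B3LYP-D3(BJ)/def2-SVP in the gas phase lies 1.9 kcal/mol over the calculated value and counts as a hit. Across the whole step, from `O=C(C1=CCS(=O)(=O)C1)C(F)(F)F` to `C=CC(=C)C(=O)C(F)(F)F` and `O=S=O`, we have a reaction energy of 18.0 kcal/mol in electronic energy between the separate, relaxed molecules of the two sides at ωB97M-V/def2-TZVP//B3LYP-D3(BJ)/def2-SVP in the gas phase. The blind forecast of 5.0 kcal/mol for the reaction energy in electronic energy between the separate, relaxed molecules of the two sides at ωB97M-V/def2-TZVP//B3LYP-D3(BJ)/def2-SVP in the gas phase lies 13.0 kcal/mol under the calculated value.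

Where do we count from? The minimum at the reactant end of the path is a starting point of its own, and from it we read a 33.1 kcal/mol barrier in electronic energy above the minimum at the reactant end of the path at ωB97M-V/def2-TZVP//B3LYP-D3(BJ)/def2-SVP in the gas phase.

Let us keep the structures and change the method. The barrier in electronic energy above the reactant at its lowest located minimum in the gas phase, always with the saddle point and the minima on both sides as optimised at B3LYP-D3(BJ)/def2-SVP, comes to 19.1 kcal/mol at B3LYP-D3(BJ)/def2-SVP, 29.3 kcal/mol at M06-2X/6-31G(d), 30.6 kcal/mol at M06-2X/def2-TZVP, 32.0 kcal/mol at PBE0-D3(BJ)/def2-TZVP and 33.1 kcal/mol at ωB97M-V/def2-TZVP. Now we set each against the level of the geometry. Going from B3LYP-D3(BJ)/def2-SVP to M06-2X/6-31G(d)//B3LYP-D3(BJ)/def2-SVP, in electronic energy in the gas phase, raises the barrier, counted from the reactant at its lowest located minimum, by 10.2 kcal/mol. Likewise, going from B3LYP-D3(BJ)/def2-SVP to M06-2X/def2-TZVP//B3LYP-D3(BJ)/def2-SVP, in electronic energy in the gas phase, raises the barrier, counted from the reactant at its lowest located minimum, by 11.5 kcal/mol, and going from B3LYP-D3(BJ)/def2-SVP to PBE0-D3(BJ)/def2-TZVP//B3LYP-D3(BJ)/def2-SVP, in electronic energy in the gas phase, raises the barrier, counted from the reactant at its lowest located minimum, by 12.9 kcal/mol.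

Last, we add the surrounding medium. Going from the gas phase to a conductor-like polarizable continuum model of toluene at B3LYP-D3(BJ)/def2-SVP, in electronic energy, raises the barrier, counted from the reactant at its lowest located minimum, by 1.2 kcal/mol, and going from the gas phase to the SMD (solvation model based on density) continuum model of toluene at B3LYP-D3(BJ)/def2-SVP, in electronic energy, raises the barrier, counted from the reactant at its lowest located minimum, by 1.2 kcal/mol. Then, going from the gas phase to a conductor-like polarizable continuum model of acetonitrile at B3LYP-D3(BJ)/def2-SVP, in electronic energy, raises the barrier, counted from the reactant at its lowest located minimum, by 2.0 kcal/mol, and going from the gas phase to the SMD (solvation model based on density) continuum model of acetonitrile at B3LYP-D3(BJ)/def2-SVP, in electronic energy, raises the barrier, counted from the reactant at its lowest located minimum, by 2.2 kcal/mol.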